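At the reactant end of the path the five-membered ring is intact. The step as drawn is `CC[n:5]1[n:8][c:7](-c2ccccc2F)[o:2][c:6]1=O>>CC[N-:5][N+:8]#[C:7]c1ccccc1F.O=[C:6]=[O:2]`. As drawn, from left to right, this step is a loss of carbon dioxide from a 1,3,4-oxadiazol-2(3H)-one to a nitrile imine.

Walk round the ring: N5, N8, C7, O2, C6, and back to N5. It holds two nitrogens, one oxygen and two carbons. An ethyl group sits on N5, a fluorophenyl group sits on C7, and C6 carries the carbonyl oxygen outside the ring. Two ring bonds break, C7-O2 and N5-C6, and the ring opens at two places. C6 leaves with O2 and the carbonyl oxygen as carbon dioxide, and C6-O2 rises to a double bond. The other fragment is an open chain: the ethyl group on N5, which carries a formal negative charge, then N8 with a formal positive charge, then C7, drawn triply bonded to N8, with the fluorophenyl group on it.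

Of the five ring atoms, three stay in the chain, N5, N8 and C7, and two go off in the carbon dioxide, C6 and O2. What is open is the order of the two breaks, the height of the pass and the place of the transition state. From here on, energies are given in electronic energy at B3LYP-D3(BJ)/def2-SVP in the gas phase, unless something else is named, and a barrier is counted from the minimum at the reactant end of the path, and the bond orders are of Wiberg's kind, in the IAO basis.

Do C7-O2 and N5-C6 break together, or one after the other? Along the path C7-O2 changes before N5-C6. C7-O2 has made half of its change by 26% of the stretch of the path in which the bonds change, and N5-C6 has made half of its change by 57% of that stretch.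

Where do C7-O2 and N5-C6 stand partway up the climb? Once 24% of the stretch of the path in which the bonds change lies behind, the electronic energy at B3LYP-D3(BJ)/def2-SVP in the gas phase has come to 41.8 kcal/mol above the minimum at the reactant end of the path; C7-O2 measures 1.96 Å (bond order 0.57), N5-C6 measures 1.46 Å (0.94).

Where on the way does the transition state lie? The transition state lies at 53% of the stretch of the path in which the bonds change.

How high does it stand? The calculation gives a barrier in electronic energy above the minimum at the reactant end of the path at B3LYP-D3(BJ)/def2-SVP in the gas phase that comes to 53.1 kcal/mol. Next to it stands a barrier in electronic energy above the minimum at the reactant end of the path at ωB97M-V/def2-TZVP//B3LYP-D3(BJ)/def2-SVP in the gas phase that comes to 59.4 kcal/mol.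

How far have the two breaking bonds come at that transition state? At the transition state the two breaking bonds stand, on average, at 68% of their change in bond order; under 40% counts as early and over 60% as late, so it is late; the per cent of the stretch measures something else, the place on the way. For the pair, C7-O2 is further along than N5-C6 at the transition state. Along the path the bonds change in one stage.

Where do C7-O2 and N5-C6 stand on the far side of the saddle point? Once 97% of the stretch of the path in which the bonds change lies behind, the electronic energy at B3LYP-D3(BJ)/def2-SVP in the gas phase has come to 47.1 kcal/mol above the minimum at the reactant end of the path; C7-O2 measures 2.93 Å (bond order 0.01), N5-C6 measures 2.21 Å (0.15).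

From the point at 97% of that stretch the energy has 6.3 kcal/mol yet to fall to the minimum at the product end of the path. Across the step the calculation finds a 40.8 kcal/mol reaction energy in electronic energy between the minima at the two ends of the path at B3LYP-D3(BJ)/def2-SVP in the gas phase.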